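Which bonds have to be made and which broken in `CS[C:1](=[S:4])[O:9][CH2:5][CH2:7]c1ccoc1>>CS[C:1]([SH:4])=[O:9].c1cc([CH:7]=[CH2:5])co1`? The step drawn here, read from left to right, is a Chugaev elimination. One bond forms, H7-S4, and two break, H7-C7 and C5-O9. Three others change their order: C7-C5 rises to a double bond, O9-C1 rises to a double bond, and C1-S4 drops to a single bond.

What is the reactant? It is one molecule, `CS[C:1](=[S:4])[O:9][CH2:5][CH2:7]c1ccoc1`, a dithiocarbonate that carries a two-carbon chain on its single-bonded oxygen. Start at C1. This carbon has three neighbours: a methylthio group, S4 by a double bond and O9 by a single bond. Where does O9 lead? To C5, a methylene carbon, which is joined to C7, a second methylene carbon. C7 holds H7, one further hydrogen and a furan ring. That ring has five atoms, one of them oxygen, and it is bonded to C7 through a carbon that is not next to the ring oxygen. None of the ring's bonds changes in this step.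

Now read the reacting atoms as a chain: S4, C1, O9, C5, C7, H7. These six are joined in a row in the reactant, and the new H7-S4 bond links the two ends of that row. At the saddle point the reacting atoms form a ring of six atoms.

What is new on the right-hand side? The step has two products. In `CS[C:1](=[O:9])[SH:4]`, C1 bears O9 as a carbonyl oxygen, S4 is a thiol sulfur carrying the former H7, and the methylthio group remains on C1. In `[CH2:5]=[CH:7]c1ccoc1`, a vinyl group stands on the furan ring: C7 has one hydrogen and C5 is a terminal methylene carbon.

Counted from the reactant at its lowest located minimum; in this class one molecule passes through the saddle point; all at B3LYP-D3(BJ)/def2-SVP, geometries and harmonic frequencies too, as an ideal gas at 298.15 K and 1 atm. A Gibbs free energy of activation adds to the electronic barrier the changes in zero-point energy, thermal enthalpy and, times minus the temperature, entropy. This reaction's barrier: 38.9 kcal/mol in electronic energy, 33.4 kcal/mol in free energy; the correction is -5.5 kcal/mol. The entropy term alone comes to -0.6 kcal/mol: a single molecule keeps its translation and nearly all its rotation on the way to the saddle point. 109 reactions counted for the class: a median correction of -4.8 kcal/mol, four in five between -5.9 kcal/mol and -3.2 kcal/mol; here it lies inside that range. For a further reaction of the class: its electronic barrier less 4.8 kcal/mol, margin 1.6 kcal/mol: enough in at least four of five counted reactions. For this reaction the median correction gives 34.1 kcal/mol, the computed barrier 33.4 kcal/mol: a gap of 0.7 kcal/mol, inside the margin.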